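In `O=[C:3]=[CH:2]F.Clc1ccccc1[CH:4]=[O:9]>>O=[C:3]1[C@@H:2](F)[C@H:4](c2ccccc2Cl)[O:9]1` the bonds to be made are C2-C4 and C3-O9, while C2-C3 and C4-O9 each drop to a single bond. Every atom of both molecules is kept in the product.

As drawn, from left to right, this step is a [2+2] cycloaddition of a ketene with a carbonyl compound to a beta-lactone.

What is each molecule? The ketene is `O=[C:3]=[CH:2]F`: a chain of an oxygen atom, C3 and C2, joined by two adjacent double bonds, the carbon-oxygen bond and C2-C3. The carbonyl compound is `[O:9]=[CH:4]c1ccccc1Cl`, an aldehyde with its double bond between C4 and O9. C4 is attached to a benzene ring, and chlorine stands on the ring carbon next to the one that carries C4.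

What sits at the reacting atoms? C2 bears one hydrogen and one fluorine. C3 has two neighbours, C2 and the ketene's oxygen, and carries no substituent. C4 bears one hydrogen and the chlorinated ring. O9 is bonded to C4 alone.

Which atom finds which partner? The two ends of each double bond pair off crosswise: C2, the carbon with fluorine, bonds to the aldehyde carbon C4, and C3 bonds to the aldehyde oxygen O9.

What is new in the product? `O=[C:3]1[O:9][C@@H:4](c2ccccc2Cl)[C@@H:2]1F` contains a four-membered ring of C2, C3, O9 and C4, a lactone in which C3 is the carbonyl carbon. C2 and C4 are now stereocentres as drawn, C2 with its fluorine and C4 with its chlorinated ring.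

Counted from the separated molecules: electronic energies, gas phase, geometries from B3LYP-D3(BJ)/def2-SVP throughout. The barrier of this step: 4.6 kcal/mol at B3LYP-D3(BJ)/def2-SVP; 10.0 kcal/mol at ωB97M-V/def2-TZVP; the move, +5.4 kcal/mol. Among the 357 steps of its class computed alike the median move is +4.8 kcal/mol; between +3.5 kcal/mol and +6.6 kcal/mol lie eight of ten: this step lies inside that span. The barrier at B3LYP-D3(BJ)/def2-SVP with the class's median added came within 1.8 kcal/mol of the barrier at ωB97M-V/def2-TZVP in eight of ten or more of these steps: allow for as much on a next step of the class. On this step itself 4.6 kcal/mol with the median added gives 9.4 kcal/mol, 0.6 kcal/mol from the 10.0 kcal/mol at ωB97M-V/def2-TZVP: within that allowance.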